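Start with what sits at the reacting atoms in this reaction: `[BH3-:9][NH3+:1].COCC[CH:5]=[O:2]>>[BH2:9][NH2:1].COCC[CH2:5][OH:2]`. The step drawn here, read from left to right, is a transfer of two hydrogens from an amine borane to a carbonyl group. Look at the amine borane, and you see boron B9 bonded to nitrogen N1, with a formal negative charge on B9 and a formal positive charge on N1; each of these atoms carries three hydrogens, among them H9 on B9 and H1 on N1. And the partner? It is an aldehyde: C5 bears one hydrogen, a double bond to O2 and a two-carbon chain ending in a methoxy group. Which bonds change? H9 passes from B9 to C5: B9-H9 breaks and H9-C5 forms. H1 passes from N1 to O2: H1-N1 breaks and H1-O2 forms. C5-O2 drops to a single bond, giving an alcohol. In the other product, B9 and N1 carry two hydrogens each and no formal charge. Every structure stays as optimised in the gas phase; a solvent model changes the energy alone; the level is B3LYP-D3(BJ)/def2-SVP throughout, and the kind of energy is electronic; barriers are heights above the separated molecules. This step's barrier is 8.5 kcal/mol in a conductor-like polarizable continuum model of acetonitrile and 9.8 kcal/mol in the SMD (solvation model based on density) continuum model of acetonitrile; that makes a shift of +1.3 kcal/mol. In the class as counted, 292 steps, the barrier shifts by a median of +1.4 kcal/mol, in eight of ten steps by +1.1 kcal/mol to +1.6 kcal/mol; this step is one of the counted; it lies within that span. Turning to a further step of this class, add 1.4 kcal/mol to its barrier in the conductor-like model of acetonitrile to estimate the one in the SMD model of acetonitrile; that estimate has a margin of 0.3 kcal/mol (so far does the span reach from its median); the margin speaks of the shift alone and leaves open whether either model is right. This step's barrier by the rule is 8.5 kcal/mol plus 1.4 kcal/mol, which is 9.9 kcal/mol; computed in the SMD model of acetonitrile, the barrier is 9.8 kcal/mol; the gap, 0.1 kcal/mol, lies inside the margin; without the 1.4 kcal/mol of the rule the gap is 1.3 kcal/mol.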